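`C[N+:7](=[CH2:2])[CH2-:4].COC(=O)O[CH:8]=[CH2:1]`

C2-C1 and C4-C8 are the two bonds that form in `C[N+:7](=[CH2:2])[CH2-:4].COC(=O)O[CH:8]=[CH2:1]>>COC(=O)O[C@@H:8]1[CH2:4][N:7](C)[CH2:2][CH2:1]1`. The step drawn here, read from left to right, is a 1,3-dipolar cycloaddition of an azomethine ylide to an alkene.

The azomethine ylide is `C[N+:7](=[CH2:2])[CH2-:4]`. Its N7 carries a methyl group and a formal positive charge, is double-bonded to the methylene carbon C2, and is single-bonded to C4, a methylene carbon with a formal negative charge, which leaves the molecule neutral overall. The alkene is `COC(=O)O[CH:8]=[CH2:1]`, methyl vinyl carbonate: C1 is its terminal methylene carbon, and C8 carries one hydrogen and the oxygen of the methoxycarbonyloxy group. The new bond C2-C1 joins one end of the ylide to the unsubstituted alkene carbon, and the new bond C4-C8 joins the other end to the oxygen-bearing carbon. No pair of atoms loses its connection outright: C2-N7 drops to a single bond, and C1-C8 drops to a single bond. The product, `COC(=O)O[C@@H:8]1[CH2:4][N:7](C)[CH2:2][CH2:1]1`, is a neutral molecule with a five-membered ring made up of C8, C4, N7, C2 and C1, and the formal charges on N7 and C4 are gone. C8 is a stereocentre as drawn and bears the methoxycarbonyloxy group.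

All energies are electronic energies in the gas phase; only the level of the energy changes: the geometries are those of B3LYP-D3(BJ)/def2-SVP; a reaction energy is the difference between the separate, relaxed molecules of the two sides. This step's reaction energy reads -70.7 kcal/mol at B3LYP-D3(BJ)/def2-SVP and -75.8 kcal/mol at ωB97M-V/def2-TZVP, a shift of -5.1 kcal/mol. In this class, with 449 steps counted, the median shift is -6.9 kcal/mol and eight of ten fall between -8.5 kcal/mol and -5.0 kcal/mol; among those counted, this step lies inside that span. On a further step of the class, the estimate of the reaction energy at ωB97M-V/def2-TZVP is the value at B3LYP-D3(BJ)/def2-SVP less 6.9 kcal/mol, usually to within 1.9 kcal/mol, that span's farthest reach from its median; the margin is on the shift between the two levels alone, not on how accurate either level is. On this step: -70.7 kcal/mol less 6.9 kcal/mol gives -77.6 kcal/mol, where ωB97M-V/def2-TZVP gives -75.8 kcal/mol; the difference, 1.8 kcal/mol, is inside the margin.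

How often such an estimate holds was counted on some computed cases of the class; for further cases it may hold less often.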